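A: The trimethylsilyl member is drawn as `C[Si](C)(C)/[CH:4]=[CH:3]/[CH2:1][B:9](Cl)Cl`. Boron with its two chlorines sits on C1, the trimethylsilyl group sits on C4, and C3-C4 is the double bond. The reaction is `C[Si](C)(C)/[CH:4]=[CH:3]/[CH2:1][B:9](Cl)Cl>>C[Si](C)(C)[C@H:4]([CH:3]=[CH2:1])[B:9](Cl)Cl`. B9-C4 forms and B9-C1 breaks, while C1-C3 rises to a double bond and C3-C4 drops to a single bond.

B: And the fluoro member?

A: It is `F/[CH:4]=[CH:3]/[CH2:1][B:9](Cl)Cl`, with fluoro in place of the trimethylsilyl group. The varied group stands on C4, the atom that takes up boron.

B: What would one expect from the structures alone?

A: The forecaster pictured boron as an electrophile docking onto C4 of a partly anionic allyl fragment. It reasoned that a silicon group would stabilise a neighbouring carbon taking on negative charge. It argued that fluorine would repel that charge and withdraw density from the carbon that must donate to boron. The forecaster expected the trimethylsilyl member to have the lower barrier. It guessed a size for the gap as well.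

B: And the barriers?

A: The level is ωB97M-V/def2-TZVP//B3LYP-D3(BJ)/def2-SVP in the gas phase and the energies are given in electronic energy, unless something else is named; a barrier is counted from the reactant at its lowest located minimum. The blind forecast that the trimethylsilyl member would have the lower barrier holds: the barrier in electronic energy above the reactant at its lowest located minimum at ωB97M-V/def2-TZVP//B3LYP-D3(BJ)/def2-SVP in the gas phase for the fluoro member, 26.8 kcal/mol, is higher than that for the trimethylsilyl member, 19.0 kcal/mol. As for the size of the gap, the blind forecast of 3.0 kcal/mol for the gap by which the trimethylsilyl member would lie below the other, both barriers taken in electronic energy above the reactant at its lowest located minimum at ωB97M-V/def2-TZVP//B3LYP-D3(BJ)/def2-SVP in the gas phase, came out 4.8 kcal/mol too small.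

B: Set the two members side by side.

A: Side by side, the barrier in electronic energy above the reactant at its lowest located minimum at ωB97M-V/def2-TZVP//B3LYP-D3(BJ)/def2-SVP in the gas phase of the fluoro member lies 7.8 kcal/mol above that of the trimethylsilyl member.

B: Now the transition states. How far has B9-C4, the bond to the carbon carrying the varied group, come?

A: Bond orders are Wiberg bond orders in the IAO basis, at B3LYP-D3(BJ)/def2-SVP. In the calculation, the share of its change in bond order that B9-C4 has made at the transition state of the trimethylsilyl member, 58%, is smaller than that at the transition state of the fluoro member, 67%.

B: And the distances, with B9-C1 beside it?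

A: The two members are about the same in the B9-C4 distance, the B9-C1 distance and the share of its change in bond order that B9-C1 has made, all at the transition state.

B: Which bond is further along within each member?

A: At the transition state of the trimethylsilyl member, B9-C4 is further along than B9-C1, and B9-C4 at the transition state of the trimethylsilyl member, 1.77 Å, is shorter than B9-C1, 1.84 Å. At the transition state of the fluoro member, B9-C4 is further along than B9-C1, and B9-C1 at the transition state of the fluoro member, 1.87 Å, is longer than B9-C4, 1.75 Å.

B: Where does each saddle point sit between the two ends of the path?

A: The transition state is central in both members.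

B: Where does the step end?

A: For the two ends, the reaction energy in electronic energy between the separate, relaxed molecules of the two sides at ωB97M-V/def2-TZVP//B3LYP-D3(BJ)/def2-SVP in the gas phase for the fluoro member, 3.7 kcal/mol, is higher than that for the trimethylsilyl member, -4.9 kcal/mol.

B: And the barriers from the geometry calculation itself?

A: The barrier in electronic energy above the reactant at its lowest located minimum at B3LYP-D3(BJ)/def2-SVP in the gas phase for the trimethylsilyl member, 21.2 kcal/mol, is lower than that for the fluoro member, 29.5 kcal/mol.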